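The one substituent on the reacting carbons in `C1CC1[C:4](/[CH:2]=[CH:5]\[CH:3]=[CH2:9])=[CH2:6]>>C1CC1[C:4]1=[CH:2][CH:5]=[CH:3][CH2:9][CH2:6]1` is a cyclopropyl group, and it sits on C4. The other reacting carbons bear hydrogen alone: C2, C5 and C3 carry one each, and C6 and C9 are plain methylene ends with two apiece. The reactant is an open-chain triene. Its double bonds are C6-C4, C2-C5 and C3-C9, linked by the single bonds C4-C2 and C5-C3. The middle double bond, C2-C5, is drawn cis, with C4 and C3 on the same side of it. The product is a cyclohexadiene that still carries the cyclopropyl group, and it is an isomer of the reactant, with every atom kept. The step drawn here, read from left to right, is a 6 pi electrocyclic ring closure.

Walk along the chain and mark what changes. C9-C6 is the new bond, and it joins the two methylene ends. That closes a six-membered ring of C4, C2, C5, C3, C9 and C6. One bond forms here and none breaks outright; the other changes are shifts of double bonds within the same chain of carbons. C4-C6 drops to a single bond, and so do C5-C2 and C9-C3. C2-C4 rises to a double bond, and C3-C5 rises to a double bond as well. Three double bonds go in and two come out, and the new single bond makes up the difference.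

Now look again at where the substituent ends up. The cyclopropyl group stays on C4, and none of its own bonds is among those that change. In the reactant, C4 is a carbon of the chain with a double bond to C6. In the product, C4 is a ring carbon with a double bond to C2 and a single bond to C6. The substituent therefore stands next to one end of the new bond, at C6. The other end, C9, has C3 as its neighbour, and C3 bears a hydrogen. In the product, C6 and C9 are two adjacent ring methylene carbons, and the diene runs from C4 through C2 and C5 to C3.

Counted from the minimum at the reactant end of the path, the energies are electronic, at B3LYP-D3(BJ)/def2-SVP in the gas phase; how far a bond has come is measured by the share made of its change in Wiberg bond order from end to end of the path. The step has a barrier of 20.6 kcal/mol and a reaction energy of -25.6 kcal/mol. At the saddle point C9-C6 measures 2.26 Å (bond order 0.42). 41%: so far the forming bond has come at the saddle point; over 174 steps of the class, computed alike, the median is 40%, and the middle eight tenths run from 37% to 41%: this step lies at the upper edge of that span, within a point of its end. Cut in two at their median reaction energy, -22.7 kcal/mol, these steps part so: the more downhill half has its saddle points at a median of 41%, the other half at 39%: 2 points apart, the more downhill half the further along, but step by step the tie is weak (a correlation of -0.45 between reaction energy and progress; short of -0.50): in this class the two halves do not part clearly; this step is of the more downhill half. Three classes computed alike, in the order of their median reaction energies, each with that median and with the median of how far the bonds have come at its saddle points: 158 steps of the kind a 1,3-dipolar cycloaddition of an azimine to an alkyne: -51.5 kcal/mol, 30%; this step's own class, 174 steps: -22.7 kcal/mol, 40%; 382 steps of the kind an azide-tetrazole ring closure: +0.9 kcal/mol, 36%. A next step of this step's class has 3 points to allow for around the class's median: eight of ten or more of its steps keep within that. At the more reliable ωB97M-V/def2-TZVP the median reaction energy for the azide-tetrazole ring closure would be about -5 kcal/mol in place of +0.9 kcal/mol, so over half of the steps counted for it are downhill, not uphill.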